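Question: for the addition of `[CH2:2]=[CH:4]C` to `C[C-:1]=[N+:3]=[O:8]`, which gives `CC1=NOC(C)C1`, describe the bond changes, follow them along the reaction path, locate the transition state and give the barrier.

The bonds change in a ring of five atoms: C1, N3 and O8 from one molecule, C4 and C2 from the other. With labels the reaction is `C[CH:4]=[CH2:2].C[C-:1]=[N+:3]=[O:8]>>C[C:1]1=[N:3][O:8][CH:4](C)[CH2:2]1`. In `C[C-:1]=[N+:3]=[O:8]` the carbon C1 bears a methyl group and a formal negative charge, the nitrogen N3 next to it bears a formal positive charge, and the oxygen O8 stands at the end of the chain. In `C[CH:4]=[CH2:2]` the methylene carbon C2 is doubly bonded to C4, and C4 carries the methyl group. The product holds two bonds that the reactants lack. C2-C1 forms between the methylene end of the alkene and the carbon end of the three-atom chain. C4-O8 forms between the substituted alkene carbon and the oxygen. Within the alkene, C4-C2 drops to a single bond. In the chain, O8-N3 drops to a single bond as well. The ring closes through these changes, and both methyl groups stay where they were, one on C1 and one on C4.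

Three things are open. How high is the barrier? Where on the path does the transition state lie? How far have the two new bonds come at each place on the way?

Two conventions are needed for the answers. For the energies, unless something else is named, an energy here is an electronic energy at B3LYP-D3(BJ)/def2-SVP in the gas phase, and a barrier is counted from the complex of the two partners. For the bonds, the bond orders are of Wiberg's kind, in the IAO basis.

The place to look at on the way up is the pair of gaps that must close, from C2 to C1 and from C4 to O8. The calculation finds that 24% into the stretch of the path in which the bonds change, the electronic energy at B3LYP-D3(BJ)/def2-SVP in the gas phase stands at 14.0 kcal/mol above the complex of the two partners; C2-C1 is 2.29 Å long (bond order 0.21), C4-O8 is 2.44 Å long (0.15).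

Where, then, is the top? According to the calculation, the transition state comes at 31% of the stretch of the path in which the bonds change. Judged by how far the bond changes have come, the transition state is early. The calculation gives for the height of this top a barrier of 14.5 kcal/mol in electronic energy above the complex of the two partners at B3LYP-D3(BJ)/def2-SVP in the gas phase. A second energy on the same geometry gives a barrier of 17.2 kcal/mol in electronic energy above the complex of the two partners at ωB97M-V/def2-TZVP//B3LYP-D3(BJ)/def2-SVP in the gas phase.

Does an intermediate interrupt the way from there to the ring? By the calculation, the path runs in one stage.

How far along the path does each new bond reach the middle of its change? The calculation finds that C2-C1 is half changed at 44% of the stretch of the path in which the bonds change. For the carbon-oxygen contact it finds that C4-O8 is half changed at 55% of that stretch.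

What remains to be looked at is the product end, where the five atoms are joined all round and the two gaps have become bonds of the ring. There the calculation finds that 99% into the stretch of the path in which the bonds change, the electronic energy at B3LYP-D3(BJ)/def2-SVP in the gas phase stands at -32.7 kcal/mol above the complex of the two partners; C2-C1 is 1.54 Å long (bond order 0.98), C4-O8 is 1.63 Å long (0.83).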